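Bonds to make in `CC(C)/[CH:7]=[S+:4]/[O-:2].C[C:9](C(F)F)=[CH2:8]>>CC(C)[C@@H:7]1[S:4][O:2][CH2:8][C@:9]1(C)C(F)F`: C7-C9 and O2-C8; none is drawn as broken outright, but C7-S4 drops to a single bond and C9-C8 drops to a single bond. As drawn, from left to right, this step is a 1,3-dipolar cycloaddition of a sulfine (a thiocarbonyl oxide) to an alkene. This sulfine has two forms, and this step starts from the one with the larger group on carbon across from the oxygen; its barrier and reaction energy count from that form alone. The sulfine `CC(C)/[CH:7]=[S+:4]/[O-:2]` has C7 carrying one hydrogen and an isopropyl group, double-bonded to S4, which has a formal plus charge and bears O2, with a formal minus charge. The alkene is `[CH2:8]=[C:9](C)C(F)F`: C8 is a bare methylene end, and C9 carries a methyl group and a difluoromethyl group. New in `CC(C)[C@@H:7]1[S:4][O:2][CH2:8][C@:9]1(C)C(F)F` is a ring with sulfur and oxygen next to each other and no formal charge on either. C7 now bears S4, C9, its hydrogen and the isopropyl group; C9 is a quaternary carbon with C7, C8, the methyl group and the difluoromethyl group; C8 is a methylene group on O2. C7 and C9 are both drawn as stereocentres, each with a defined configuration. In this class two molecules meet at the saddle point; level, geometries and harmonic frequencies: B3LYP-D3(BJ)/def2-SVP, gas phase; both barriers count from the separated molecules. The zero-point energy is the vibrational energy left at absolute zero; the saddle point's share less the starting point's is added to the electronic barrier. This step's barrier goes from 9.5 kcal/mol in electronic energy to 10.9 kcal/mol with zero-point energy: by +1.4 kcal/mol. 491 steps of the class are counted: their median correction is +1.5 kcal/mol, and four of five run from +1.3 kcal/mol to +1.8 kcal/mol; this step's correction lies inside that range. An estimate for a further step of the class: its electronic barrier and 1.5 kcal/mol on top, give or take 0.3 kcal/mol; at least four counted steps in five bear that out. Checked on this step itself: 11.0 kcal/mol from the rule, 10.9 kcal/mol from the calculation, a distance of 0.1 kcal/mol, inside the margin. A basis as small as def2-SVP describes oxidised sulfur poorly. On the same geometries the more reliable ωB97M-V/def2-TZVP gives this step an electronic barrier of 21.9 kcal/mol.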